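In both reactions the ylide `C/[N+:6]([CH2-:1])=[CH:2]\C#N` carries a cyano group on C2 and a methyl group on N6, while C1 is an unsubstituted methylene end. The alkene partner is `C[CH:9]=[CH2:4]` in the methyl member and `CC(=O)O[CH:9]=[CH2:4]` in the acetoxy member. C4 is a bare methylene end in both alkenes, and C9 bears either the methyl group or the acetoxy group, the latter attached through its oxygen. Two bonds form, C2-C9 and C1-C4. Each product is a saturated ring of five atoms with one nitrogen. The one group that differs sits directly on C9, an atom that gains a bond.

From these structures one would expect the cyano group to leave the ylide electron-poor at C2. The forecaster reasoned that the oxygen lone pair on C9 should raise the occupied frontier orbital of the alkene, and that this donor effect should improve orbital overlap and lower the barrier. A weak donor such as methyl would offer much less of this effect. The ester oxygen should also withdraw inductively, but the forecaster judged this a minor counterweight. The forecaster concluded that the acetoxy alkene would have the lower barrier, and that the gap would be clear but moderate.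

What follows is electronic energy at ωB97M-V/def2-TZVP on geometries from B3LYP-D3(BJ)/def2-SVP in the gas phase wherever nothing else is named, with each barrier counted from the separated molecules. As to the order of the two members, the blind forecast that the acetoxy member would have the lower barrier holds: the barrier in electronic energy above the separated molecules at ωB97M-V/def2-TZVP//B3LYP-D3(BJ)/def2-SVP in the gas phase for the acetoxy member, 1.1 kcal/mol, is lower than that for the methyl member, 3.1 kcal/mol. The blind forecast of 3.0 kcal/mol for the gap by which the acetoxy member would lie below the other, both barriers taken in electronic energy above the separated molecules at ωB97M-V/def2-TZVP//B3LYP-D3(BJ)/def2-SVP in the gas phase, came out 1.0 kcal/mol too large, which counts as a hit. In the calculation, the barrier in electronic energy above the separated molecules at ωB97M-V/def2-TZVP//B3LYP-D3(BJ)/def2-SVP in the gas phase of the acetoxy member lies 2.0 kcal/mol below that of the methyl member.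

The atom to ask about now is C9, the bearer of the group that differs. The charges are IAO charges and the bond orders are of Wiberg's kind, in the IAO basis, at B3LYP-D3(BJ)/def2-SVP. At C9, the charge on C9 at the transition state of the methyl member, -0.13 e, is more negative than that at the transition state of the acetoxy member, 0.03 e. C4 is the alkene carbon that bonds to C1, and there the methyl member shows -0.32 e on C4 at the transition state of the methyl member. The acetoxy member shows -0.34 e on C4 at the transition state of the acetoxy member. The two members are about the same in the mean share of their change in bond order that the two forming bonds have made, the charge on C2, the charge on C1 and the synchronicity, all at the transition state. The transition state is early in both members. Where the step ends, the reaction energy in electronic energy between the separate, relaxed molecules of the two sides at ωB97M-V/def2-TZVP//B3LYP-D3(BJ)/def2-SVP in the gas phase for the acetoxy member, -66.4 kcal/mol, is lower than that for the methyl member, -63.6 kcal/mol. For the two barriers once more, the barrier in electronic energy above the separated molecules at B3LYP-D3(BJ)/def2-SVP in the gas phase for the methyl member, -0.3 kcal/mol, is higher than that for the acetoxy member, -2.8 kcal/mol.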